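`COc1cccc(/[N:4]=[CH:5]/[O:6][c:1]2ccccc2)c1`

Which bond has to be made and which has to be broken, and between which of the atoms C1, N4 and O6? Read them off the reaction: `COc1cccc(/[N:4]=[CH:5]/[O:6][c:1]2ccccc2)c1>>COc1cccc([N:4]([CH:5]=[O:6])[c:1]2ccccc2)c1`. As drawn, from left to right, this step is a Chapman rearrangement.

Start with the reactant, `COc1cccc(/[N:4]=[CH:5]/[O:6][c:1]2ccccc2)c1`. What lies at its centre? A chain of three atoms: O6, C5 and N4. C5 carries one hydrogen, a double bond to N4 and a single bond to O6. At one end of this chain, O6 bears C1, a carbon of a six-membered benzene ring with no substituent. Beyond the atoms of its ring, C1 bears O6 alone. At the other end, N4 bears a second benzene ring. How many neighbours does N4 have in the reactant? Two: C5, held by the double bond, and the carbon of that second ring. Where does the methoxy group stand? On the second ring, meta to the carbon attached to N4. Both molecules are neutral as drawn, and no atom has a formal charge.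

Now the changes. C1-N4 forms and C1-O6 breaks: the unsubstituted ring leaves O6 and ends up on N4. O6-C5 rises to a double bond. C5-N4 drops to a single bond. The hydrogen on C5 stays on C5, and no bond within either ring is made or broken. What is new in the product, `COc1cccc([N:4]([CH:5]=[O:6])[c:1]2ccccc2)c1`? It is a formamide: N4 now carries both rings as well as C5, and O6 is a carbonyl oxygen bound to C5 alone.

Both barriers are electronic energies in the gas phase, counted from the reactant at its lowest located minimum, on geometries from B3LYP-D3(BJ)/def2-SVP. The barrier of this step: 46.1 kcal/mol at B3LYP/def2-SVP; 44.1 kcal/mol at B3LYP-D3(BJ)/def2-SVP; the move, -2.0 kcal/mol. Its class, 117 steps computed alike, has a median of -0.3 kcal/mol for that change, with eight of ten from -1.6 kcal/mol to +0.2 kcal/mol: this step lies under the lower end of that span. The class's median move, -0.3 kcal/mol, is small: what counts on a next step of this class computed alike is the allowance: the barrier at B3LYP/def2-SVP with the median added came within 1.3 kcal/mol of the barrier at B3LYP-D3(BJ)/def2-SVP in eight of ten or more of these steps. For this step the sum is 45.8 kcal/mol and the barrier at B3LYP-D3(BJ)/def2-SVP 44.1 kcal/mol: 1.7 kcal/mol apart, outside the allowance; taken as it is, the barrier at B3LYP/def2-SVP misses that at B3LYP-D3(BJ)/def2-SVP by 2.0 kcal/mol; this step is itself among the 117 steps counted.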